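On seeing `C=N[CH:1]([OH:3])[O:7][CH2:4][CH3:6]`, the forecaster thought of a closed loop of six atoms through which the electrons would shift in a single movement. In the drawn structure C1 carries a hydroxyl group, O3 with H3, and an ethoxy group that runs from O7 over C4 to the methyl carbon C6. The products are `C=N[CH:1]=[O:3]`, `[CH2:4]=[O:7]` and `[CH4:6]`. To get there, O3-H3 breaks and C6-H3 forms, C4-C6 breaks, and C1-O7 breaks. C1-O3 rises to a double bond, and C4-O7 rises to a double bond as well.

How costly should such a fragmentation be? The forecaster reasoned that the hydrogen would be delivered to a saturated carbon with no unsaturation next to it to ease the change. It argued that an alkyl carbon-carbon bond is strong and that no pi system would be there to cheapen the migration. The barrier was therefore expected to be very high. The forecaster thought that the new carbonyl group on C1 would supply driving force, but it judged that this would not make the release of the methyl group cheap.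

What would the two heavy-atom bonds look like at the top? The forecaster expected C1-O7 to be stretched a good deal, since it pictured the hydroxyl oxygen donating into C1 and pushing the alkoxy fragment out. For C4-C6 it expected an even greater stretch, because it assumed that the carbon-carbon cleavage would lag and that the hydrogen transfer would have to be advanced. With both bonds thought to stand roughly midway, and the hydrogen partly transferred, the forecaster concluded that the transition state would be central.

Now to the optimised saddle point, where the reacting atoms form a ring of six atoms. How long is C1-O7 there? In the starting minimum the calculation has C1-O7 measuring 1.39 Å at the reactant end of the path, and the saddle point shows C1-O7 measuring 1.66 Å at the transition state. On this length, the forecast of 1.92 Å for C1-O7 is 0.26 Å longer than the calculated value.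

The carbon-carbon bond is next. The computed geometries show C4-C6 measuring 1.52 Å at the reactant end of the path and then C4-C6 measuring 2.14 Å at the transition state. The forecast of 2.08 Å for C4-C6 is 0.06 Å shorter than the calculated value and counts as a hit.

Where is the hydrogen meanwhile? It is found between its two partners, with O3-H3 measuring 1.34 Å and C6-H3 measuring 1.29 Å. The structure has a single imaginary frequency of 1248i cm-1. Within that mode, O3-H3 makes up 54% of the stretching of the four forming and breaking bonds in the imaginary mode, and C6-H3 makes up 43% of the stretching of the four forming and breaking bonds in the imaginary mode.

How high does the molecule have to climb? A convention is needed for the energies: the level is ωB97M-V/def2-TZVP//B3LYP-D3(BJ)/def2-SVP in the gas phase and the energies are given in electronic energy, unless something else is named; a barrier is counted from the minimum at the reactant end of the path. The saddle point stands for a barrier in electronic energy above the minimum at the reactant end of the path at ωB97M-V/def2-TZVP//B3LYP-D3(BJ)/def2-SVP in the gas phase that comes to 70.2 kcal/mol. Against that figure, the blind forecast of 68.0 kcal/mol for the barrier in electronic energy above the minimum at the reactant end of the path at ωB97M-V/def2-TZVP//B3LYP-D3(BJ)/def2-SVP in the gas phase lies 2.2 kcal/mol under the calculated value. The end of the path is reached with a reaction energy in electronic energy between the minima at the two ends of the path at ωB97M-V/def2-TZVP//B3LYP-D3(BJ)/def2-SVP in the gas phase that comes to 18.6 kcal/mol.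

How far have the bonds come at the top? For this question the charges are IAO charges and the bond orders are of Wiberg's kind, in the IAO basis, at B3LYP-D3(BJ)/def2-SVP. Of the two bonds to the hydrogen, O3-H3 has made 63% of its change in bond order at the transition state, and C6-H3 has made 51% of its change in bond order. Of the two heavy-atom bonds, C4-C6 has made 63% of its change in bond order, and C1-O7 has made 41% of its change in bond order. By this measure, the forecaster's guess that the carbon-carbon cleavage would lag does not hold. On average the four forming and breaking bonds stand at 54% of their change in bond order. As to the place of the saddle point on the path, the blind forecast that the transition state would be central holds: the saddle point is central.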